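`CCC(=O)/[CH:1]=[CH:8]\[CH2:4][O:7][C:6]#[N:9]`

C1 bears a carbonyl group, which in turn carries an ethyl group, and C1 is joined by a double bond to C8. C8 is bonded to the methylene carbon C4, and C4 holds O7, the oxygen of the cyanate group, in which C6 is triple-bonded to N9. The reaction as drawn is `CCC(=O)/[CH:1]=[CH:8]\[CH2:4][O:7][C:6]#[N:9]>>CCC(=O)[C@H:1]([CH:8]=[CH2:4])[N:9]=[C:6]=[O:7]`. The step drawn here, read from left to right, is a [3,3]-sigmatropic rearrangement of an allylic cyanate or thiocyanate to an isocyanate or isothiocyanate. The structures show that the new bond N9-C1 forms and that O7-C4 breaks. C4-C8 rises to a double bond, C8-C1 drops to a single bond, and C6-O7 rises to a double bond. N9-C6 is triple in the reactant and double in the product. At the transition state the reacting atoms form a ring of six atoms: N9, C6, O7, C4, C8 and C1.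

The forecaster reasoned that the cumulated product should be much more stable than the triple-bonded cyanate, and that O7-C4 should be a weak bond. It mistook C1 for the alkene carbon that the carbonyl group makes electron poor, which in an enone is the β carbon, here C8, and so reasoned that the group should help N9 close onto C1. The forecaster expected the conjugation of that group to be lost in the product, and it judged that these two effects would roughly cancel. The forecaster inferred a barrier height from that balance. The forecaster reasoned that a strongly exothermic step should have an early transition state. It expected O7-C4 to change before N9-C1, because the allyl fragment should gain some cationic character. A single transition state with no intermediate should appear, and the forecaster concluded that the path would run in one stage.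

The calculation now follows the path from the reactant end. Unless something else is named, barriers are counted from the minimum at the reactant end of the path and given in electronic energy, in the gas phase, at B3LYP-D3(BJ)/def2-SVP. By bond order is meant the Wiberg bond order in the IAO basis, by charge the IAO charge. The bonds to watch are N9-C1 and O7-C4: once 2% of the stretch of the path in which the bonds change lies behind, the electronic energy at B3LYP-D3(BJ)/def2-SVP in the gas phase has come to 6.2 kcal/mol above the minimum at the reactant end of the path; N9-C1 measures 2.72 Å (bond order 0.02), O7-C4 measures 1.58 Å (0.76).

Where does the transition state lie? The transition state comes at 26% of the stretch of the path in which the bonds change. How far have the two bonds come there? The blind forecast that the transition state would be early holds: early or late is judged here by the bond orders: on average the two forming and breaking bonds have come 38% of their way at the transition state (early under 40%, late over 60%), which makes it early; the place on the way, in per cent of the stretch, is a second measure.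

How high is the barrier? The calculation gives a 19.2 kcal/mol barrier at ωB97M-V/def2-TZVP//B3LYP-D3(BJ)/def2-SVP in the gas phase, in electronic energy, above the minimum at the reactant end of the path. Beside it stands a 14.3 kcal/mol barrier at B3LYP-D3(BJ)/def2-SVP in the gas phase, in electronic energy, above the minimum at the reactant end of the path. The blind forecast of 23.0 kcal/mol for the barrier in electronic energy above the minimum at the reactant end of the path at B3LYP-D3(BJ)/def2-SVP in the gas phase proved 8.7 kcal/mol too high.

In what order do the two bonds change? The blind forecast that O7-C4 would change before N9-C1 along the path holds: along the path O7-C4 changes before N9-C1. O7-C4 reaches half of its change at 21% of the stretch of the path in which the bonds change, and N9-C1 reaches half of its change at 51% of that stretch. As for the course of the bond changes, the blind forecast that the path would run in one stage holds: along the path the bonds change in one stage.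

Back to N9-C1 and O7-C4: once 97% of the stretch of the path in which the bonds change lies behind, the electronic energy at B3LYP-D3(BJ)/def2-SVP in the gas phase has come to 19.3 kcal/mol below the minimum at the reactant end of the path; N9-C1 measures 1.49 Å (bond order 0.91), O7-C4 measures 3.11 Å (0.01). The point at 97% of that stretch is not the path's end: its energy stands 10.3 kcal/mol above the minimum at the product end of the path. The step has a reaction energy of -29.6 kcal/mol at B3LYP-D3(BJ)/def2-SVP in the gas phase, in electronic energy, between the minima at the two ends of the path.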